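The methoxymethyl member: `[N-:6]=[N+:9]=[O:4].COC[CH:5]=[C:8](C)C>>COC[C@@H:5]1[O:4][N:9]=[N:6][C:8]1(C)C`

The isopropoxy member: `[N-:6]=[N+:9]=[O:4].CC(C)O[CH:5]=[C:8](C)C>>CC(C)O[C@H:5]1[O:4][N:9]=[N:6][C:8]1(C)C`

One class holds both reactions shown: taken from left to right as drawn, either one is a 1,3-dipolar cycloaddition of nitrous oxide to an alkene.

In the methoxymethyl member and the isopropoxy member alike, the left-hand side holds two separate molecules: nitrous oxide, an open chain of three atoms with N9 between the terminal atoms N6 and O4, and an alkene whose double bond joins C5 to C8. C8 carries two methyl groups; C5 carries one hydrogen and the group that varies. The right-hand side of each reaction is a single molecule with a five-membered ring, its atoms in the sequence O4, N9, N6, C8, C5. Two bonds are new there: O4-C5 and N6-C8. The O4-N9 bond, double on the left-hand side, drops to a single bond, and C5-C8 drops to a single bond too. No bond is lost outright. The group that differs between the members stands on C5, an atom whose bonds change, on both sides of each reaction. In the methoxymethyl member a methylene carbon joins the group to C5, and that carbon separates its oxygen atom from C5. In the isopropoxy member the oxygen atom of the group is itself bonded to C5. On the right-hand side, C5 is the ring carbon bonded to O4 and C8.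

The four numbers rest on the structures optimised at B3LYP-D3(BJ)/def2-SVP, on which the harmonic frequencies are computed at the same level; neither the level nor the medium changes: each number is a reaction energy at B3LYP-D3(BJ)/def2-SVP in the gas phase; lower means more negative or less positive, and a lower member is named only where the two differ by more than 1.0 kcal/mol; a reaction energy is, for both members, the difference between the separate, relaxed molecules of the two sides, left-hand side subtracted from right-hand side; zero-point correction means adding, for each molecule, the energy that its harmonic vibrations keep at absolute zero. In electronic energy, -10.6 kcal/mol is computed as the reaction energy of the methoxymethyl member, -12.8 kcal/mol as that of the isopropoxy member: a difference of 2.2 kcal/mol, and the isopropoxy member lies lower. For the reaction energy in the zero-point-corrected energy the calculation returns -7.4 kcal/mol for the methoxymethyl member and -9.7 kcal/mol for the isopropoxy member, so that the isopropoxy member lies 2.3 kcal/mol lower. The isopropoxy member's reaction energy less the methoxymethyl member's equals the energy of an exchange on paper, in which the isopropoxy member's reaction runs forwards and the methoxymethyl member's backwards. As the kind of energy changes, the methoxymethyl member's reaction energy shifts by +3.2 kcal/mol, the isopropoxy member's by +3.1 kcal/mol; the difference reads -2.2 kcal/mol in electronic energy and -2.3 kcal/mol in the zero-point-corrected energy and so changes by 0.1 kcal/mol. From 211 reactions of this class 242 pairs were formed and counted: 0.2 kcal/mol is the median size of a difference's change, 3.2 kcal/mol that of a reaction energy's shift; in eight pairs out of ten the change is 0.3 kcal/mol or less; a lower member is named in electronic energy in 177 pairs; in the zero-point-corrected energy that member stays lower in 172, gives way in none, and the call is too close in 5; this pair is one of the pairs counted for the class. If a pair is a new one of this class, estimate the difference in the zero-point-corrected energy by the one in electronic energy; eight times out of ten the two lie within 0.3 kcal/mol; of the 177 ranked pairs the ranking survives in 172; one reaction energy alone shifts by 3.2 kcal/mol in the median, at least double the 0.2 kcal/mol of a difference; agreement between the two settings is counted; the accuracy of the harmonic treatment is a separate matter. For this pair the rule is off by 0.1 kcal/mol, a miss within the 0.3 kcal/mol that covers eight pairs in ten; in electronic energy as in the zero-point-corrected energy, the lower reaction energy belongs to the isopropoxy member.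

How often such an estimate holds was counted on some computed cases of the class; for further cases it may hold less often.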